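Exam question: for the step `O=[C:7]1[C@H:1]2C[C@H](c3nccs3)[C@H:4]([CH:5]=[CH:3]2)[O:8]1>>O=[C:7]=[O:8].c1csc([C@H]2C[CH:1]=[CH:3][CH:5]=[CH:4]2)n1`, follow the path from the reactant end to the product end, name the bonds that change, and state where the transition state lies and how high the barrier stands.

Answer. Start with the groups on the reacting atoms in `O=[C:7]1[C@H:1]2C[C@H](c3nccs3)[C@H:4]([CH:5]=[CH:3]2)[O:8]1`. C1 is a ring carbon with one hydrogen; it is bonded to the carbonyl carbon C7, to the alkene carbon C3 and to a ring methylene. C4 also has one hydrogen; it is bonded to the ring oxygen O8, to the alkene carbon C5 and to the ring carbon that carries the five-membered ring with nitrogen and sulfur. The methylene stands between that substituted carbon and C1. C7 and O8 make up the lactone bridge that spans C1 and C4, and C7 also bears the carbonyl oxygen. C3 and C5 make up the alkene bridge between the same two atoms, and the methylene and the substituted carbon make up the third bridge.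

Reading across the arrow, C1-C7 breaks and C4-O8 breaks, so C7 and O8 leave with the carbonyl oxygen as `O=[C:7]=[O:8]`. The ring that stays behind is `[CH:3]1=[CH:1]C[C@H](c2nccs2)[CH:4]=[CH:5]1`. In that ring C1-C3 rises to a double bond, C5-C4 rises to a double bond and C3-C5 drops to a single bond, while O8-C7 rises to a double bond in the departing molecule. The step drawn here, read from left to right, is a retro-Diels-Alder loss of carbon dioxide from the bicyclic adduct of a 2-pyrone and an alkene.

For the rest of this answer, unless the sentence names something else, read every energy as electronic energy at B3LYP-D3(BJ)/def2-SVP in the gas phase and every barrier as measured from the minimum at the reactant end of the path. Also, charges are IAO charges and bond orders are Wiberg bond orders in the IAO basis.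

The two bonds to watch on the path are C1-C7 and C4-O8, the links that hold the lactone bridge to the ring. In the calculation, 4% of the way along the stretch of the path in which the bonds change, the electronic energy at B3LYP-D3(BJ)/def2-SVP in the gas phase lies 9.8 kcal/mol above the minimum at the reactant end of the path; C1-C7 measures 1.53 Å (bond order 0.92), C4-O8 measures 1.64 Å (0.81). Along the path the bonds change in one stage.

Do C1-C7 and C4-O8 break together or one after the other? Along the path C1-C7 lags behind C4-O8. C4-O8 has made half of its change by 38% of the stretch of the path in which the bonds change, and C1-C7 has made half of its change by 60% of that stretch.

Where does the transition state lie? The transition state is reached at 52% of that stretch. Judged by how far the bond changes have come at the transition state, 54% on average (under 40% early, over 60% late), the transition state is central; the per cent of the stretch says where it lies on the way, which is another measure.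

How high is the barrier? The step has to pass a barrier that comes to 32.5 kcal/mol in electronic energy above the minimum at the reactant end of the path at B3LYP-D3(BJ)/def2-SVP in the gas phase. Beside it stands a barrier that comes to 39.4 kcal/mol in electronic energy above the minimum at the reactant end of the path at ωB97M-V/def2-TZVP//B3LYP-D3(BJ)/def2-SVP in the gas phase.

The atoms to look at again are C1 and C4, where the lactone bridge is attached. Along the computed path, 52% of the way along the stretch of the path in which the bonds change, the electronic energy at B3LYP-D3(BJ)/def2-SVP in the gas phase lies 32.5 kcal/mol above the minimum at the reactant end of the path; C1-C7 measures 1.78 Å (bond order 0.60), C4-O8 measures 2.20 Å (0.26). The point at 52% of that stretch is not the path's end: its energy stands 39.1 kcal/mol above the minimum at the product end of the path. The step as a whole carries a -6.6 kcal/mol reaction energy in electronic energy between the minima at the two ends of the path at B3LYP-D3(BJ)/def2-SVP in the gas phase.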